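`C=C/C=C/[c:4]1o[cH:6][cH:7][cH:2]1.O=C[CH:8]=[CH2:3]`

Start with the ring where the bonds change. At the saddle point the reacting atoms close a ring of six atoms: C4, C2, C7, C6, C3 and C8. I read them off the two molecules. The furan `C=C/C=C/[c:4]1o[cH:6][cH:7][cH:2]1` brings C4, C2, C7 and C6. C4 carries the butadienyl chain, and C6 sits on the other side of the ring oxygen. The aldehyde `O=C[CH:8]=[CH2:3]` brings C8 and C3. C8 bears the formyl group, and C3 is the methylene end.

Now the bonds. C4-C8 forms. C6-C3 forms. That joins the substituted furan carbon to the carbon bearing the formyl group. Inside the furan, C4-C2 drops to a single bond and C7-C6 drops to a single bond. Between them, C2-C7 rises to a double bond. In the aldehyde partner, C8-C3 drops to a single bond. The butadienyl chain and the formyl group stay as drawn. The product is the oxygen-bridged bicycle `C=C/C=C/[C@]12C=C[C@H](C[C@H]1C=O)O2`. The approach at the saddle point is exo, and the aldehyde is s-cis.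

I need a convention before any energy. Here the level is B3LYP-D3(BJ)/def2-SVP in the gas phase and the energies are given in electronic energy, unless something else is named; a barrier is counted from the separated molecules. The saddle point and the minima on both sides were optimised there. Every other level is a single point on those geometries.

What is open? How high is the barrier at the geometry's own level? What does each of the other levels do to it? I take the shifts before the barriers, and I keep a fixed order of levels.

I begin with the level whose name lacks the dispersion term: in electronic energy in the gas phase, the change from B3LYP-D3(BJ)/def2-SVP to B3LYP/def2-SVP//B3LYP-D3(BJ)/def2-SVP raises the barrier, counted from the separated molecules, by 9.1 kcal/mol. Next I keep the name and exchange the basis set: in electronic energy in the gas phase, the change from B3LYP-D3(BJ)/def2-SVP to B3LYP-D3(BJ)/def2-TZVP//B3LYP-D3(BJ)/def2-SVP raises the barrier, counted from the separated molecules, by 3.6 kcal/mol. Then I return to the starting basis set and take another name: in electronic energy in the gas phase, the change from B3LYP-D3(BJ)/def2-SVP to PBE0-D3(BJ)/def2-SVP//B3LYP-D3(BJ)/def2-SVP lowers the barrier, counted from the separated molecules, by 2.5 kcal/mol. One level remains: in electronic energy in the gas phase, the change from B3LYP-D3(BJ)/def2-SVP to ωB97X-D/def2-SVP//B3LYP-D3(BJ)/def2-SVP raises the barrier, counted from the separated molecules, by 3.6 kcal/mol.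

Now the barriers themselves, geometry's own level at the head and then the same order. For this exo saddle point, the barrier in electronic energy above the separated molecules in the gas phase, always with the saddle point and the minima on both sides as optimised at B3LYP-D3(BJ)/def2-SVP, comes to 11.3 kcal/mol at B3LYP-D3(BJ)/def2-SVP, 20.4 kcal/mol at B3LYP/def2-SVP, 14.9 kcal/mol at B3LYP-D3(BJ)/def2-TZVP, 8.8 kcal/mol at PBE0-D3(BJ)/def2-SVP and 14.9 kcal/mol at ωB97X-D/def2-SVP.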